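The structures as drawn, `COC(=O)[c:6]1c(=O)o[cH:9][cH:2][cH:7]1.C[C:4](F)=[CH2:8]>>COC(=O)[C@:6]12C(=O)O[C@H:9]([CH:2]=[CH:7]1)[C@:4](C)(F)[CH2:8]2`, place the substituents of both molecules directly on the atoms that are to bond. As drawn, from left to right, this step is a Diels-Alder reaction of a 2-pyrone with an alkene. The pyrone is a six-membered ring of five carbons and one oxygen, and it contains a lactone: the ring oxygen is bonded to C9 on one side and to the carbonyl carbon on the other. C6 stands next to that carbonyl carbon and bears the methyl ester group in place of a hydrogen. C9 bears one hydrogen and stands next to the ring oxygen. Between these two termini lie C7 and C2, each with one hydrogen. In the alkene, C4 bears a fluorine and a methyl group, and C8 is a methylene end.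

Two bonds form: C6-C8 joins the ester-bearing carbon to the methylene end, and C9-C4 joins the oxygen-bearing carbon to the carbon with the fluorine and the methyl group. C6-C7 drops to a single bond, C2-C9 drops to a single bond, C7-C2 rises to a double bond, and C8-C4 drops to a single bond. New in the product is a six-membered carbocycle, and the lactone now bridges C6 and C9. C6 and C4 are quaternary carbons, and C9 keeps its hydrogen.

One level throughout, B3LYP-D3(BJ)/def2-SVP, geometries and harmonic frequencies included; 298.15 K, ideal gases at 1 atm each; in this class two molecules meet at the saddle point; each barrier is taken from the separated molecules. A Gibbs free energy of activation adds to the electronic barrier the changes in zero-point energy, thermal enthalpy and, times minus the temperature, entropy. This step's barrier is 18.0 kcal/mol in electronic energy and 33.3 kcal/mol in free energy: a correction of +15.3 kcal/mol. +14.8 kcal/mol is the entropy term by itself: where two molecules moved and turned freely, one unit does so at the saddle point, and the rest has become vibration. 180 steps of the class are counted: their median correction is +15.5 kcal/mol, and four of five run from +14.8 kcal/mol to +16.3 kcal/mol; this step's correction lies inside that range. On a further step of the class add 15.5 kcal/mol to the electronic barrier and keep a margin of 0.8 kcal/mol: that held in at least four of five counted steps. Applied here the rule yields 33.5 kcal/mol, the calculation 33.3 kcal/mol; that leaves 0.2 kcal/mol, which is inside the margin.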